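Where on its path does the saddle point of this step lie: `CO/[CH:1]=[CH:3]\C.FC(F)(F)[C:7](=[O:6])[O:4][OH:2]>>CO[C@@H:1]1[C@H:3](C)[O:2]1.FC(F)(F)[C:7]([OH:6])=[O:4]`?

Let us start with the bonds that have to be made and broken. Three bonds form: C3-O2, C1-O2 and H2-O6. Two bonds break: O2-H2 and O2-O4. Three others change their order as drawn: C3-C1 drops to a single bond, O4-C7 rises to a double bond, and C7-O6 drops to a single bond.

As drawn, from left to right, this step is an epoxidation of an alkene by a peracid (the Prilezhaev reaction).

Now take the two molecules in turn and read them off the drawing. The alkene is `C/[CH:3]=[CH:1]\OC`, and its double bond runs between C1 and C3. C1 carries a methoxy group and one hydrogen, with the oxygen of that group bonded directly to the reacting carbon. C3 carries a methyl group and one hydrogen. The methoxy and methyl groups are drawn cis across the double bond. The two alkene carbons therefore differ as drawn: one bears an oxygen substituent, the other a carbon substituent.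

The peracid is `[O:6]=[C:7]([O:4][OH:2])C(F)(F)F`. C7 is joined to O6 by a double bond and to O4 by a single bond. O4 is joined to O2, and O2 carries H2. C7 also bears the trifluoromethyl group, which stands next to the reacting atoms of the peracid. O2 has only two neighbours, O4 and H2, and it is the atom that passes over to the alkene.

Follow O2 through the step. It parts from O4 and from H2 and ends bonded to both C1 and C3. In the epoxide `CO[C@H:1]1[O:2][C@H:3]1C`, the atoms C1, C3 and O2 make a three-membered ring. C1 keeps its methoxy group and C3 keeps its methyl group. H2 moves to O6 in the same step. The carboxylic acid `[O:4]=[C:7]([OH:6])C(F)(F)F` carries the former H2 on O6 and has O4 as its carbonyl oxygen, with the trifluoromethyl group still on C7. The two oxygens on C7 have thus exchanged their roles: O6 was the carbonyl oxygen of the peracid and is the hydroxyl oxygen of the acid.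

A bond's progress is the share made of its change in Wiberg bond order from end to end of the path; the energies, electronic, in the gas phase, at B3LYP-D3(BJ)/def2-SVP, count from the complex of the two partners. 10.6 kcal/mol up to the saddle point, -63.6 kcal/mol from end to end of the path. The saddle point in numbers: C3-O2 2.27 Å (bond order 0.21), C1-O2 2.26 Å (bond order 0.16), H2-O6 1.83 Å (bond order 0.09), O2-H2 0.99 Å (bond order 0.77) and O2-O4 1.73 Å (bond order 0.61). At the saddle point the several forming and breaking bonds have come 18% of their way on the mean; its class, 120 steps computed alike, has a median of 28%, with eight of ten from 23% to 32%: this step lies under the lower end of that span. These steps split at their median reaction energy, -52.6 kcal/mol: the more downhill half has its saddle points at a median of 27%, the other half at 29%: in this class the bonds have come less far at the saddle points of the more downhill steps; this step is of the more downhill half. Three classes, computed alike and ordered by their median reaction energies, each with that median and, behind it, the median of how far the bonds have come at its saddle points: this step's class, 120 steps: -52.6 kcal/mol, 28%; a 1,3-dipolar cycloaddition of a nitrone to an alkene, 415 steps: -20.9 kcal/mol, 39%; a Chugaev elimination, 42 steps: +2.6 kcal/mol, 45%. Eight of ten or more of the steps of this step's class keep within 5 points of its median; allow for as much on a next step of the class; less far the more downhill that next step is.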